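In `CCC(C)(C)[C:8]#[CH:2].Cl[B:7](Cl)[Cl:4]>>CCC(C)(C)/[C:8](=[CH:2]/[Cl:4])[B:7](Cl)Cl`, C8-B7 forms, C2-Cl4 forms and B7-Cl4 breaks. As drawn, from left to right, this step is a haloboration of an alkyne, boron and the halogen adding to one side over four centres. The alkyne `[CH:2]#[C:8]C(C)(C)CC` is terminal: C2 carries a hydrogen atom and is triply bonded to C8, and C8 carries a quaternary carbon with two methyl groups and an ethyl group on it. The other molecule, `Cl[B:7](Cl)[Cl:4]`, is boron trichloride, in which B7 carries three chlorine atoms, Cl4 among them. Boron thus goes to the substituted end of the alkyne and chlorine to the end with the hydrogen atom. In the product `CCC(C)(C)/[C:8](=[CH:2]/[Cl:4])[B:7](Cl)Cl`, C8-C2 is a double bond. C8 now bears the dichloroboryl group beside the quaternary carbon, and C2 bears Cl4 and a hydrogen atom. As drawn, B7 and Cl4 stand on the same side of the double bond, and the quaternary carbon stands opposite Cl4. The geometries come from B3LYP-D3(BJ)/def2-SVP; the barriers, electronic energies in the gas phase, count from the separated molecules. This step's barrier reads 13.0 kcal/mol at B3LYP-D3(BJ)/def2-SVP and 18.3 kcal/mol at B3LYP-D3(BJ)/def2-TZVP, a move by +5.3 kcal/mol. Over 87 steps of the class, computed alike, that change has a median of +4.1 kcal/mol; its middle eight tenths run from +2.8 kcal/mol to +5.2 kcal/mol: this step lies over the upper end of that span. The B3LYP-D3(BJ)/def2-TZVP barrier of a next step computed alike is estimated from its B3LYP-D3(BJ)/def2-SVP barrier by adding the class's median, and 1.3 kcal/mol is the allowance: in the class itself that held for eight of ten or more of the steps. This step's own barriers, 13.0 kcal/mol at B3LYP-D3(BJ)/def2-SVP and 18.3 kcal/mol at B3LYP-D3(BJ)/def2-TZVP, differ by 5.3 kcal/mol; the median puts the sum at 17.1 kcal/mol, a distance of 1.2 kcal/mol: within the allowance; the allowance is the greater distance from the median to an end of the span, so a step past the end nearer the median may still lie within it. This step is one of the 87 steps counted.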